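Which bonds have to be made and which have to be broken to take the cyanate on the left of `Clc1ccccc1[C@@H:2]([CH:3]=[CH2:6])[O:9][C:7]#[N:1]>>Clc1ccccc1/[CH:2]=[CH:3]/[CH2:6][N:1]=[C:7]=[O:9]` to the isocyanate on the right?

One bond has to form, N1-C6, and one has to break, O9-C2. The step drawn here, read from left to right, is a [3,3]-sigmatropic rearrangement of an allylic cyanate or thiocyanate to an isocyanate or isothiocyanate.

Start with the left-hand molecule. C2 is its stereocentre: it bears a hydrogen, the oxygen O9, the vinyl carbon C3 and a benzene ring. That six-membered ring carries a chlorine on the carbon next to the one joined to C2. O9 links C2 to C7, and C7 is joined to N1 by a triple bond, so the cyano group sits on oxygen. C3 bears one hydrogen and is doubly bonded to C6, a methylene end with two hydrogens. The six atoms N1, C7, O9, C2, C3 and C6 thus make an open chain, with N1 and C6 at its two ends.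

Now go along that chain. The two ends join: N1-C6 forms, and the nitrogen now sits on the methylene carbon. O9-C2 breaks, and O9 stays on C7 alone. C7-O9 rises to a double bond and N1-C7 drops to a double bond, which gives C7 one double bond to each neighbour, the isocyanate group. C3-C6 drops to a single bond and C2-C3 rises to a double bond. C2 now bears the ring, one hydrogen and C3, and it is a stereocentre in the left-hand molecule alone. The new double bond is drawn with the benzene ring and C6 on opposite sides. The chlorine stays where it was on the ring. At the saddle point the reacting atoms form a ring of six atoms.

The geometries come from B3LYP-D3(BJ)/def2-SVP; the barriers, electronic energies in the gas phase, count from the reactant at its lowest located minimum. Between B3LYP-D3(BJ)/def2-SVP and B3LYP-D3(BJ)/def2-TZVP this step's barrier moves by -2.6 kcal/mol: from 10.4 kcal/mol to 7.8 kcal/mol. The 165 steps of its class computed alike show -2.1 kcal/mol in the median for that change, eight of ten between -2.6 kcal/mol and -0.8 kcal/mol: this step lies at the lower edge of that span. The barrier at B3LYP-D3(BJ)/def2-SVP with the class's median added came within 1.3 kcal/mol of the barrier at B3LYP-D3(BJ)/def2-TZVP in eight of ten or more of these steps: allow for as much on a next step of the class. For this step the sum is 8.3 kcal/mol and the barrier at B3LYP-D3(BJ)/def2-TZVP 7.8 kcal/mol: 0.5 kcal/mol apart, within the allowance; taken as it is, the barrier at B3LYP-D3(BJ)/def2-SVP misses that at B3LYP-D3(BJ)/def2-TZVP by 2.6 kcal/mol; this step is one of the 165 steps counted.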